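`C/[C:2](c1c(F)c(F)c(F)c(F)c1F)=[S+:1]\[O-:3].C[C:8]#[C:7]Br>>C[C@@:2]1(c2c(F)c(F)c(F)c(F)c2F)[S:1][O:3][C:7](Br)=[C:8]1C`

`CC(C)/[C:2](C)=[S+:1]/[O-:3].C[C:8]#[C:7]Br>>CC(C)[C@@:2]1(C)[S:1][O:3][C:7](Br)=[C:8]1C`

The two reactions shown share their class: either one, taken from left to right as drawn, is a 1,3-dipolar cycloaddition of a sulfine (a thiocarbonyl oxide) to an alkyne.

One swap separates these two: the group on C2 is pentafluorophenyl in the pentafluorophenyl member and isopropyl in the isopropyl member. Left-hand side of each reaction: two molecules. One is the sulfine, where C2 carries a methyl group and the varied group and is double-bonded to S1; S1 has a formal positive charge, and O3, bonded to S1, a formal negative charge. The other is the alkyne, with C7 and C8 joined by a triple bond, bromine on C7 and a methyl group on C8. Right-hand side: one molecule, a five-membered ring running C2, S1, O3, C7, C8 and back to C2. It has two bonds that the left-hand side lacks: C2-C8 forms and O3-C7 forms. C2-S1 drops to a single bond, and C8-C7 drops to a double bond. No bond is gone outright. The formal charges on S1 and O3 are absent on this side. Now the varied group: it sits directly on C2, an atom whose bonds change, on both sides of the arrow. On the left, C2 is the carbon end of the double bond to S1; on the right, it is a ring carbon bonded to S1 and C8. The pentafluorophenyl group is attached through one of its ring carbons, the isopropyl group through the carbon bearing its two methyl groups.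

One definition serves both members: right-hand side less left-hand side, taken between the separate, relaxed molecules of the two sides; only the level changes; the reaction energies stay electronic and in the gas phase; which member has the lower, that is the more negative, reaction energy is said only for differences above 1.0 kcal/mol; at neither level is a structure relaxed again: reactants and products stand as optimised at B3LYP-D3(BJ)/def2-SVP.

Taken at B3LYP-D3(BJ)/def2-SVP, the reaction energy is -58.0 kcal/mol in the pentafluorophenyl member's case and -61.3 kcal/mol in the isopropyl member's; the two differ by 3.3 kcal/mol, with the isopropyl member the lower.

The reaction energies at ωB97M-V/def2-TZVP are -49.4 kcal/mol (the pentafluorophenyl member) and -51.3 kcal/mol (the isopropyl member): the isopropyl member is lower in reaction energy by 1.9 kcal/mol.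

The difference, the isopropyl member's reaction energy less the pentafluorophenyl member's, is itself a reaction energy: that of a formal exchange, the isopropyl member's reaction run forwards and the pentafluorophenyl member's run backwards.

From B3LYP-D3(BJ)/def2-SVP to ωB97M-V/def2-TZVP, +8.6 kcal/mol is the shift of the pentafluorophenyl member's reaction energy and +10.0 kcal/mol that of the isopropyl member's; the difference between the two changes by 1.4 kcal/mol, from -3.3 kcal/mol to -1.9 kcal/mol.

In this class, where 617 pairs of 500 reactions are counted, a reaction energy shifts by 11.7 kcal/mol in the median, a difference by 0.6 kcal/mol (sizes only); eight in ten differences change by 1.9 kcal/mol at most; 470 pairs can be ranked at B3LYP-D3(BJ)/def2-SVP, and at ωB97M-V/def2-TZVP the ranking is unchanged in 400, reversed in none and lost, as too close, in 70; the pairs counted for the class include this pair.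

For one more pair from the class, the difference at B3LYP-D3(BJ)/def2-SVP serves as the estimate at ωB97M-V/def2-TZVP, to within 1.9 kcal/mol eight times out of ten; in 400 of the 470 ranked pairs the lower member stays the same; a difference changes by 0.6 kcal/mol in the median, a reaction energy on its own shifts by 11.7 kcal/mol: at least twice as much; the accuracy of either level is not what these counts test.

The rule, applied to this pair, misses by 1.4 kcal/mol, within the 1.9 kcal/mol allowed; the ranking is the same both times: the isopropyl member lies lower at B3LYP-D3(BJ)/def2-SVP and at ωB97M-V/def2-TZVP.

How often such an estimate holds was counted on some computed cases of the class; for further cases it may hold less often.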